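`C[CH:6]([C:4](N)=O)[NH:7][NH:9]O`

The bonds to be made and broken are few. C4-H9 forms, C6-C4 breaks, and N9-H9 breaks. The reactant is `C[CH:6]([C:4](N)=O)[NH:7][NH:9]O`, and the whole step is written `C[CH:6]([C:4](N)=O)[NH:7][NH:9]O>>C[CH-:6]/[NH+:7]=[N:9]/O.N[CH:4]=O`. In the reactant, C6 is a carbon that carries a methyl group, the carboxamide carbon C4 and the nitrogen N7. N7 is bonded in turn to N9, and N9 bears a hydroxyl group and the hydrogen H9. The chain from C4 through C6 and N7 to N9 therefore links the carbon that takes up the hydrogen to the nitrogen that gives it away. On the product side, C4 leaves with its amino group and its oxygen as `NC=O`, now carrying H9. The remaining fragment is `C[CH-:6]/[NH+:7]=[N:9]/O`, drawn with a negative formal charge on C6, a positive formal charge on N7 and a double bond between N7 and N9.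

Three questions are open. How high is the barrier for a step that changes three bonds? Where on the path does the transition state lie? Do the three bonds change in one stage or in several?

The conventions come before any number. For the energies, the level is B3LYP-D3(BJ)/def2-SVP in the gas phase and the energies are given in electronic energy, unless something else is named; a barrier is counted from the minimum at the reactant end of the path. For the bonds, by bond order is meant the Wiberg bond order in the IAO basis, by charge the IAO charge.

The path is followed from the reactant end, and the things to look at are the distance from H9 to C4, the length of the bond that holds the carboxamide group on C6, and the grip of N9 on its hydrogen. Near the start of the stretch the atoms stand as follows: 2% into the stretch of the path in which the bonds change, the electronic energy at B3LYP-D3(BJ)/def2-SVP in the gas phase stands at 24.9 kcal/mol above the minimum at the reactant end of the path; C4-H9 is 1.98 Å long (bond order 0.04), C6-C4 is 1.72 Å long (0.83), N9-H9 is 1.04 Å long (0.87).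

The next matter is the shape of the change. In the calculation, along the path the bonds change in one stage. Each bond has its own midpoint on the path. For the new bond to carbon, C4-H9 reaches half of its change at 43% of the stretch of the path in which the bonds change. For the bond between the two carbons, C6-C4 reaches half of its change at 42% of that stretch, and for the bond from nitrogen to hydrogen, N9-H9 reaches half of its change at 43% of that stretch.

Where is the saddle point among these midpoints? On the computed path, the transition state comes at 45% of that stretch, and judged by how far the bond changes have come, the transition state is central. For the two breaking bonds, at the transition state, N9-H9 and C6-C4 are about equally far along.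

The height of the saddle point answers the question of the barrier. The path's own level yields a barrier in electronic energy above the minimum at the reactant end of the path at B3LYP-D3(BJ)/def2-SVP in the gas phase that comes to 59.2 kcal/mol. A single-point energy on the same geometries gives a barrier in electronic energy above the minimum at the reactant end of the path at ωB97M-V/def2-TZVP//B3LYP-D3(BJ)/def2-SVP in the gas phase that comes to 66.2 kcal/mol.

Beyond the saddle point, what remains to be looked at is the separation of the two fragments: how long the contact between C6 and C4 has become, whether H9 sits at a bonding distance from C4, and where N9 stands relative to the hydrogen it has given up. On the product side of the path, 75% into the stretch of the path in which the bonds change, the electronic energy at B3LYP-D3(BJ)/def2-SVP in the gas phase stands at 49.1 kcal/mol above the minimum at the reactant end of the path; C4-H9 is 1.12 Å long (bond order 0.81), C6-C4 is 2.31 Å long (0.13), N9-H9 is 1.78 Å long (0.10).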